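Notes to self, reading the drawing group by group. The reactant is `COC(=O)[C:7]1=[C:2](c2cccc(F)c2)[CH2:4][C:3](=O)[O:8][CH2:5]1`. Its ring has six members: one oxygen, one carbonyl carbon, the two carbons of a double bond and two methylene groups. C7 and C2 are the ends of that ring double bond. C7 carries the methyl ester group, outside the ring, and C2 carries the aryl group, a phenyl ring with fluorine meta to its point of attachment. Next to C2 sits the methylene C4, whose other neighbour is the carbonyl carbon C3. C3 is bonded to the ring oxygen O8 and also holds its own carbonyl oxygen outside the ring. O8 goes on to the other methylene, C5, and C5 closes the ring back at C7. So the two substituted carbons are neighbours, each flanked by one methylene.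

Now the change itself. C4-C3 breaks and C5-O8 breaks, which opens the ring at two places and splits it into two fragments; C4-C2 rises to a double bond, C7-C5 rises to a double bond, O8-C3 rises to a double bond, and C2-C7 drops to a single bond. No hydrogen moves: C4 and C5 each keep their two hydrogens.

One fragment is the diene `[CH2:5]=[C:7]([C:2](=[CH2:4])c1cccc(F)c1)C(=O)OC`. Its carbon chain runs C5, C7, C2, C4, with both methylene groups now at the ends. The methyl ester group stays on C7 and the aryl group stays on C2, so both groups sit on the inner carbons of the diene, and no bond to either group changes. The other fragment is carbon dioxide, `O=[C:3]=[O:8]`, built from C3, O8 and the former carbonyl oxygen.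

For this reaction's class there is a card, counted over 38 reactions that we computed ourselves; as drawn, each is a retro-hetero-Diels-Alder loss of carbon dioxide from a 3,6-dihydro-2-pyranone to a diene, and each has a path that joins its two ends; all of them start from a 3,6-dihydro-2-pyranone with groups at positions 4 and 5, and have an aryl or hetaryl group as their varied group. Energies are electronic energies at ωB97M-V/def2-TZVP//B3LYP-D3(BJ)/def2-SVP in the gas phase; a barrier counts from the minimum at the reactant end of the path. On the card the middle eight tenths of the barriers run from 43.0 kcal/mol to 48.5 kcal/mol, around a median of 44.5 kcal/mol. As an estimate for a member left out, the median of the others has a mean absolute error of 1.7 kcal/mol; for 71% of the members it lies within two kcal/mol. The card's estimate for this reaction, made without it, comes to 44.6 kcal/mol. Computed for this reaction itself, the barrier is 44.1 kcal/mol. Among the card's barriers this one lies inside the span that holds eight of ten. The estimate came out 0.5 kcal/mol too high, a miss smaller than the card's mean error of 1.7 kcal/mol. At the saddle point, for C4-C3 eight of ten of the card's reactions have 1.70 Å to 1.78 Å, the card estimates 1.75 Å, and the calculation gives 1.77 Å; for C5-O8 eight of ten of the card's reactions have 2.17 Å to 2.25 Å, the card estimates 2.22 Å, and the calculation gives 2.22 Å. As judged by how far its bonds have changed, the saddle point is central.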